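Student: How do these two molecules join into a ring, and how high is the climb on the way?

Tutor: Begin with the drawing and with the groups on the reacting atoms: `CC(=O)[N-:2]/[N+:8](C)=[N:3]/C.C[Se][CH:1]=[CH2:4]>>C[Se][C@@H:1]1[N:3](C)[N:8](C)[N:2](C(C)=O)[CH2:4]1`. One molecule holds a chain of three nitrogens. N2 at one end carries the acetyl group and the formal negative charge. N8 in the middle carries a methyl group and the formal positive charge. N8 is double-bonded to N3, which carries a methyl group of its own. The other molecule is an alkene. C1 carries the methylseleno group and one hydrogen, and C4 is a bare methylene end. As drawn, from left to right, this step is a 1,3-dipolar cycloaddition of an azimine to an alkene.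

Now pair the atoms as the drawing pairs them. Two bonds form: N3-C1 is one new bond and N2-C4 is the other. N3-N8 drops to a single bond, and C1-C4 drops to a single bond. The ring in the drawn product has five atoms, three nitrogens and two carbons, with the methylseleno group on one carbon and the acetyl group on one nitrogen.

Next comes the path itself, and for that we need the conventions. Unless something else is named, an energy here is an electronic energy at B3LYP-D3(BJ)/def2-SVP in the gas phase, and a barrier is counted from the complex of the two partners. Bond orders are Wiberg bond orders in the IAO basis and charges are IAO charges.

Look at N3 and C1, then at N2 and C4. 1% into the stretch of the path in which the bonds change, the electronic energy at B3LYP-D3(BJ)/def2-SVP in the gas phase stands at 7.4 kcal/mol above the complex of the two partners; N3-C1 is 2.75 Å long (bond order 0.05), N2-C4 is 2.62 Å long (0.06).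

Now the top of the climb. Where does the transition state lie? The transition state comes at 51% of the stretch of the path in which the bonds change. Judged by how far the bond changes have come, the transition state is early. How long are N3-C1 and N2-C4 at that point? 51% into the stretch of the path in which the bonds change, the electronic energy at B3LYP-D3(BJ)/def2-SVP in the gas phase stands at 15.9 kcal/mol above the complex of the two partners; N3-C1 is 2.16 Å long (bond order 0.36), N2-C4 is 2.10 Å long (0.37). How high is the climb? It comes out as a barrier of 15.9 kcal/mol in electronic energy above the complex of the two partners at B3LYP-D3(BJ)/def2-SVP in the gas phase. Beside it stands a barrier of 20.9 kcal/mol in electronic energy above the complex of the two partners at ωB97M-V/def2-TZVP//B3LYP-D3(BJ)/def2-SVP in the gas phase.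

Do the two new bonds change together, or does one run ahead of the other? Along the path N2-C4 and N3-C1 change together. And at the transition state, has N2-C4 or N3-C1 come further? At the transition state, N2-C4 and N3-C1 are about equally far along. The path has a single stage.

Then go back to N3 and C1, and to N2 and C4. 100% into the stretch of the path in which the bonds change, the electronic energy at B3LYP-D3(BJ)/def2-SVP in the gas phase stands at 19.9 kcal/mol below the complex of the two partners; N3-C1 is 1.55 Å long (bond order 0.95), N2-C4 is 1.56 Å long (0.92). At 100% of that stretch the path is not yet at its end: the energy there lies 9.0 kcal/mol above the minimum at the product end of the path. The calculation gives a reaction energy in electronic energy between the minima at the two ends of the path at B3LYP-D3(BJ)/def2-SVP in the gas phase that comes to -28.9 kcal/mol.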